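`[C@@H]1(C[CH:8]N(C(=O)CCS)C1=O)Cc1ccccc1.O=C(OC)[CH:1]=[CH2:7]`

How do I think through what happens when the substrate meets the methyl acrylate?

Let us take one pointed question: how close are C8 and C7 in the transition state, and what does it cost to get there? Here is the step as drawn: `[C@@H]1(C[CH:8]N(C(=O)CCS)C1=O)Cc1ccccc1.O=C(OC)[CH:1]=[CH2:7]>>COC(=O)[CH:1][CH2:7][C@H:8]1N(C(=O)[C@@H](Cc2ccccc2)C1)C(=O)CCS`

The step is an addition of a carbon radical to an alkene that carries an acceptor group.

Read the drawing atom by atom. In the substrate, C8 is the radical carbon, a member of a five-membered ring. It bears one hydrogen and has two ring neighbours: a methylene carbon and the ring nitrogen. That nitrogen also carries a ring carbonyl group and a side-chain carbonyl group, and the chain ends in sulfur. In the methyl acrylate, C7 is the methylene end of the double bond, and C1 bears the ester group.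

Now compare the two sides. C8-C7 forms. C7-C1 becomes a single bond. In the product, C1 is the radical carbon, and it bears the ester group.

What, then, is the geometry at the saddle point? How long is the forming bond, and how much has the double bond stretched? The calculation shows C8-C7 at 2.27 Å at the saddle point and C7-C1 at 1.36 Å at the saddle. For comparison, the two sides of the step show C7-C1 of length 1.32 Å at the start of the path and C7-C1 at 1.48 Å at the path's end. The other length to set beside these is C8-C7 at 1.55 Å at the path's product end.

How large is the barrier, and where does the step finish?

Energies and structures come from the neural network potential OrbMol v2. For the energies here, the zero is the partners' complex, with gas-phase electronic energy. The addition of C8 to C7 faces a barrier of 6.5 kcal/mol. The step carries a -20.2 kcal/mol reaction energy, between the two end minima. The start is one located arrangement of the partners, in one conformer, which need not be the lowest. The potential aims to copy ωB97M-V in def2-TZVPD.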